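Note to self, on what sits where. In `C=C[N:8]=[N+:2]=[N-:6]` a vinyl group hangs on N8, N2 carries the formal plus charge, and N6 is the bare terminal nitrogen with the formal minus. In `C[C:5](C)=[CH:3]C1CCC1` the double bond runs between C5, which bears two methyl groups, and C3, which bears one hydrogen and a cyclobutyl ring. The whole step as drawn is `C=C[N:8]=[N+:2]=[N-:6].C[C:5](C)=[CH:3]C1CCC1>>C=C[N:8]1[N:2]=[N:6][C:5](C)(C)[C@@H:3]1C1CCC1`.

As drawn, from left to right, this step is a 1,3-dipolar cycloaddition of an azide to an alkene.

Two bonds form, N8-C3 and N6-C5, and a ring of five atoms closes through N8, N2, N6, C5 and C3. C3-C5 drops to a single bond, and so does N8-N2.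

Now the forecaster's line of thought, from the structures alone. The forecaster reasoned that the vinyl group on N8 would conjugate with the azide and lower its reactivity as a dipole. The forecaster argued that the substituents on C3 and C5 would get in the way, above all the two methyl groups on C5 meeting N6. It expected a barrier above that of a simple terminal alkene. For the overall energy, trading two pi bonds for two sigma bonds should pay strongly. The forecaster reasoned that the product would hand some of this back by losing the stabilisation of the azide and its vinyl conjugation. The substituted neighbours C5 and C3 in the new ring should cost something as well.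

How high is the climb? The setting, unless another is named: electronic energy, ωB97M-V/def2-TZVP//B3LYP-D3(BJ)/def2-SVP, the gas phase, with a barrier measured from the separated molecules. The saddle point lies at a barrier of 20.1 kcal/mol at ωB97M-V/def2-TZVP//B3LYP-D3(BJ)/def2-SVP in the gas phase, in electronic energy, above the separated molecules. The blind forecast of 24.0 kcal/mol for the barrier in electronic energy above the separated molecules at ωB97M-V/def2-TZVP//B3LYP-D3(BJ)/def2-SVP in the gas phase turned out 3.9 kcal/mol too high.

Same saddle point, other kinds of energy. Zero-point energy comes in to give a barrier of 21.0 kcal/mol at ωB97M-V/def2-TZVP//B3LYP-D3(BJ)/def2-SVP in the gas phase, in electronic energy with zero-point energy, above the separated molecules. Enthalpy stands at a barrier of 20.6 kcal/mol at ωB97M-V/def2-TZVP//B3LYP-D3(BJ)/def2-SVP in the gas phase, in enthalpy, above the separated molecules. Free energy is the next stop, with a barrier of 33.2 kcal/mol at ωB97M-V/def2-TZVP//B3LYP-D3(BJ)/def2-SVP in the gas phase, in free energy (harmonic, 1 atm), above the separated molecules. Seen on the geometry's own method, at B3LYP-D3(BJ)/def2-SVP in the gas phase, free energy (harmonic, 1 atm) in place of electronic energy raises the barrier, counted from the separated molecules, by 13.1 kcal/mol.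

Grimme's treatment of low modes gives each vibration an entropy between that of a harmonic oscillator and that of a free rotor, closer to the rotor the softer the vibration, and it leaves zero-point energy and enthalpy harmonic. Treated that way, the saddle point comes out at a barrier of 34.3 kcal/mol at ωB97M-V/def2-TZVP//B3LYP-D3(BJ)/def2-SVP in the gas phase, in free energy (low modes after Grimme, 1 atm), above the separated molecules. The other standard state gives a barrier of 31.3 kcal/mol at ωB97M-V/def2-TZVP//B3LYP-D3(BJ)/def2-SVP in the gas phase, in free energy (harmonic, 1 M), above the separated molecules and a barrier of 32.4 kcal/mol at ωB97M-V/def2-TZVP//B3LYP-D3(BJ)/def2-SVP in the gas phase, in free energy (low modes after Grimme, 1 M), above the separated molecules.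

Next, the same geometries under other methods: with the saddle point and the minima on both sides kept as optimised at B3LYP-D3(BJ)/def2-SVP, the barrier in electronic energy above the separated molecules in the gas phase comes to 13.2 kcal/mol at B3LYP-D3(BJ)/def2-SVP, 21.1 kcal/mol at B3LYP/6-31G(d), 17.8 kcal/mol at M06-2X/6-31G(d) and 20.1 kcal/mol at ωB97M-V/def2-TZVP. Set against the geometry's own method, in electronic energy in the gas phase, the change from B3LYP-D3(BJ)/def2-SVP to B3LYP/6-31G(d)//B3LYP-D3(BJ)/def2-SVP raises the barrier, counted from the separated molecules, by 7.9 kcal/mol. In electronic energy in the gas phase, the change from B3LYP-D3(BJ)/def2-SVP to M06-2X/6-31G(d)//B3LYP-D3(BJ)/def2-SVP raises the barrier, counted from the separated molecules, by 4.6 kcal/mol.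

Last, where the step leads. The geometry's own method has a reaction energy of -23.5 kcal/mol at B3LYP-D3(BJ)/def2-SVP in the gas phase, in electronic energy, between the minima at the two ends of the path. The path ends with a reaction energy of -28.8 kcal/mol at ωB97M-V/def2-TZVP//B3LYP-D3(BJ)/def2-SVP in the gas phase, in electronic energy, between the minima at the two ends of the path. The separate molecules come to a reaction energy of -32.7 kcal/mol at ωB97M-V/def2-TZVP//B3LYP-D3(BJ)/def2-SVP in the gas phase, in electronic energy, between the separate, relaxed molecules of the two sides. The blind forecast of -22.0 kcal/mol for the reaction energy in electronic energy between the separate, relaxed molecules of the two sides at ωB97M-V/def2-TZVP//B3LYP-D3(BJ)/def2-SVP in the gas phase turned out 10.7 kcal/mol too high.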